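On seeing the structures, the forecaster thought of an electron count. In `[H]/N=[CH:7]\[CH2:5][CH2:9][CH:4]=O` the carbons C5 and C9 stand between the imine carbon C7 and the aldehyde carbon C4. The step written as `[H]/N=[CH:7]\[CH2:5][CH2:9][CH:4]=O>>[CH2:9]=[CH2:5].[H]/N=[CH:7]\[CH:4]=O` takes those two carbons out as `[CH2:9]=[CH2:5]` and leaves `[H]/N=[CH:7]\[CH:4]=O`. C5-C7 breaks, C9-C4 breaks, and C4-C7 forms. The reacting atoms make a ring of four atoms at the saddle point.

The forecaster reasoned that four electrons moving round four atoms make an elimination that orbital symmetry forbids. It reasoned that the imine nitrogen and formyl oxygen lie outside that cyclic array, and it thought that they could steady some radical or charged character at C4 and C7. A very high barrier was therefore expected, trimmed by that help. For the geometry the forecaster argued that bond making must go a good way before the nascent double bond could pay for the two bonds being given up. The forming bond and the breaking bond C9-C4 should then stand at intermediate distances close to one another. With making and breaking both midway, the forecaster concluded that the transition state would be central.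

What has to be known before any of this can be weighed? The geometry comes before the energy, and the new bond is the place to begin. How close have C4 and C7 come at the saddle point? The optimised structure has C4-C7 at 1.80 Å at the transition state, against C4-C7 at 1.51 Å at the product end of the path. On that distance, the blind forecast of 2.15 Å for C4-C7 at the transition state was 0.35 Å too long.

Next the bond between the aldehyde carbon and the chain. How much has it stretched? It begins as C9-C4 at 1.51 Å at the reactant end of the path, and the saddle point shows C9-C4 at 1.69 Å at the transition state. The forecast of 2.10 Å for C9-C4 was 0.41 Å too long.

And the other bond to be given up? Here the computed structure has C5-C7 at 2.18 Å, starting from C5-C7 at 1.51 Å at the reactant end of the path. Set side by side, C9-C4 at the transition state, 1.69 Å, is shorter than C5-C7, 2.18 Å.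

Lengths alone do not say how much of each change is done. A measure of bonding is needed, and its definition comes with it: by bond order is meant the Wiberg bond order in the IAO basis, by charge the IAO charge. On that measure, C4-C7 stands at 59% of its change in bond order at the transition state, while C9-C4 stands at 34% of its change in bond order. For the remaining bond, C5-C7 stands at 75% of its change in bond order. What of the pair of breaking bonds? At the transition state, C9-C4 is less advanced than C5-C7, and along the path C9-C4 lags behind C5-C7. The ethylene unit in the making appears as C9-C5 with a bond order of 1.22 at the transition state. Does the path pause anywhere? In the calculation the path has a single stage, and it carries a synchronicity of 0.80 at the transition state.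

Where, then, does the saddle point stand between the two ends? The figure to ask for is the mean: on average the three forming and breaking bonds stand at 56% of their change in bond order at the transition state. The blind forecast that the transition state would be central holds: the transition state is central.

Only the energy remains, and an energy needs its convention stated: what follows is electronic energy at B3LYP-D3(BJ)/def2-SVP in the gas phase wherever nothing else is named, with each barrier counted from the minimum at the reactant end of the path. How do the two ends of the path compare? The products come out with a reaction energy of 28.0 kcal/mol in electronic energy between the minima at the two ends of the path at B3LYP-D3(BJ)/def2-SVP in the gas phase. Does the height of the saddle depend on the functional? Two single-point checks speak to that. One yields a barrier of 82.4 kcal/mol in electronic energy above the minimum at the reactant end of the path at M06-2X/def2-TZVP//B3LYP-D3(BJ)/def2-SVP in the gas phase. The other yields a barrier of 84.1 kcal/mol in electronic energy above the minimum at the reactant end of the path at ωB97M-V/def2-TZVP//B3LYP-D3(BJ)/def2-SVP in the gas phase. At the level of the geometry itself the climb is a barrier of 83.2 kcal/mol in electronic energy above the minimum at the reactant end of the path at B3LYP-D3(BJ)/def2-SVP in the gas phase. As to the height, the blind forecast of 70.0 kcal/mol for the barrier in electronic energy above the minimum at the reactant end of the path at B3LYP-D3(BJ)/def2-SVP in the gas phase was 13.2 kcal/mol too low.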